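The isobutyl member is `CC(C)C[CH2:2][C:6](=O)[N:8]=[N+:3]=[N-:4]>>CC(C)C[CH2:2][N:8]=[C:6]=O.[N:3]#[N:4]`, and the acetoxymethyl member is `CC(=O)OC[CH2:2][C:6](=O)[N:8]=[N+:3]=[N-:4]>>CC(=O)OC[CH2:2][N:8]=[C:6]=O.[N:3]#[N:4]`. The two reactions shown share their class: either one, taken from left to right as drawn, is a Curtius rearrangement.

Both members share one reacting chain: methylene carbon C2 is bonded to carbonyl carbon C6, C6 to N8, and N8 to N3, with N4 at the end. Each left-hand side is a single molecule, an acyl azide: `CC(C)C[CH2:2][C:6](=O)[N:8]=[N+:3]=[N-:4]` in the isobutyl member and `CC(=O)OC[CH2:2][C:6](=O)[N:8]=[N+:3]=[N-:4]` in the acetoxymethyl member. Each right-hand side holds two molecules, an isocyanate, `CC(C)C[CH2:2][N:8]=[C:6]=O` for the isobutyl member and `CC(=O)OC[CH2:2][N:8]=[C:6]=O` for the acetoxymethyl member, and molecular nitrogen, `[N:3]#[N:4]`. The right-hand side has one new bond, C2-N8. Two bonds are gone: C2-C6 breaks, and N8-N3 breaks. C6-N8 rises to a double bond. N3-N4, drawn double on the left-hand side, is drawn triple on the right-hand side. The one group changed from member to member is the isobutyl group of the isobutyl member, which is the acetoxymethyl group in the acetoxymethyl member. This group is attached to C2, one of the atoms whose bonds change: on the left-hand side C2 joins it to C6, on the right-hand side to N8.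

A reaction energy is, for both members, the difference between the separate, relaxed molecules of the two sides, left-hand side subtracted from right-hand side; neither the kind of energy nor the medium changes: each number is an electronic reaction energy in the gas phase; a difference of 1.0 kcal/mol or less is too close to call; above that, the lower reaction energy is the more negative or less positive one; structures are not part of the comparison: reactants and products are those optimised at B3LYP-D3(BJ)/def2-SVP for both levels. At B3LYP/def2-SVP, -45.8 kcal/mol is computed as the reaction energy of the isobutyl member, -46.9 kcal/mol as that of the acetoxymethyl member: the acetoxymethyl member is lower in reaction energy by 1.1 kcal/mol. For the reaction energy at B3LYP-D3(BJ)/def2-SVP the calculation returns -43.5 kcal/mol for the isobutyl member and -44.5 kcal/mol for the acetoxymethyl member: too close to call, the difference being 1.0 kcal/mol. Run the acetoxymethyl member's reaction forwards and the isobutyl member's backwards, on paper: the energy of that exchange is the acetoxymethyl member's reaction energy less the isobutyl member's. As the level changes, the isobutyl member's reaction energy shifts by +2.3 kcal/mol, the acetoxymethyl member's by +2.4 kcal/mol; the difference between the two changes by 0.1 kcal/mol, from -1.1 kcal/mol to -1.0 kcal/mol. From 203 reactions of this class 297 pairs were formed and counted: this change of level shifts a reaction energy by 3.1 kcal/mol and the difference within a pair by 0.3 kcal/mol, median sizes; in eight pairs out of ten the difference changes by at most 1.0 kcal/mol; of 145 pairs with a lower member at B3LYP/def2-SVP, that member is still the lower at B3LYP-D3(BJ)/def2-SVP in 126, the other one in none, and the call is too close in 19; this pair is part of that count. For a pair of the class that was not counted, the difference at B3LYP-D3(BJ)/def2-SVP can be put equal to the one at B3LYP/def2-SVP, a rule that is off by 1.0 kcal/mol or less eight times out of ten; of the 145 ranked pairs the ranking survives in 126; the 0.3 kcal/mol of a difference compares with 3.1 kcal/mol for a reaction energy on its own: at least double; what is measured is the change of level, not the error of either level. The rule, applied to this pair, misses by 0.1 kcal/mol, within the 1.0 kcal/mol allowed; at B3LYP/def2-SVP the lower reaction energy belongs to the acetoxymethyl member; at B3LYP-D3(BJ)/def2-SVP the call is too close.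

How often such an estimate holds was counted on some computed cases of the class; for further cases it may hold less often.

With the geometries unchanged, a better level, ωB97M-V/def2-TZVP, gives reaction energies of -52.3 kcal/mol for the isobutyl member and -53.3 kcal/mol for the acetoxymethyl member.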